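`C[C:1](=O)[O:3][N-:7][C:8](=[O:2])[c:4]1ccc(C#N)cc1`

What is the barrier of the step below, and which number is meant when one saddle point can be quoted in several kinds of energy?

The formal negative charge sits on N7. N7 has two neighbours: O3 of the acetoxy group, whose carbonyl carbon is C1, and C8, the carbonyl carbon that carries O2. C8 also bears the aryl ring through C4, and that ring holds a cyano group para to C4. Written with labels, the step is `C[C:1](=O)[O:3][N-:7][C:8](=[O:2])[c:4]1ccc(C#N)cc1>>C[C:1](=O)[O-:3].N#Cc1cc[c:4]([N:7]=[C:8]=[O:2])cc1`. The step drawn here, read from left to right, is a Lossen rearrangement of an O-acyl hydroxamate anion to an isocyanate and a carboxylate ion. Reading the two sides, C4-N7 forms, C4-C8 breaks and N7-O3 breaks, while C8-N7 rises to a double bond.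

The forecaster reasoned that acetate should be a good leaving group because its charge would be spread over two oxygens. The forecaster expected the polar continuum to stabilise that charge and lower the barrier. It reasoned that the aryl group should migrate readily because its pi system could bridge C8 and N7 through the ipso carbon. The forecaster thought the para cyano group would make the ring a poorer migrating nucleophile and raise the barrier. It also expected that group to stabilise the reactant anion slightly, which would push the barrier the same way. The forecaster judged these effects together and named one figure for the barrier. The forecaster expected the reaction to release energy. It reasoned that a weak N7-O3 single bond would be traded for a strong carbon-nitrogen double bond. It expected the carboxylate set free into a polar medium to help as well. The forecaster thought delocalisation of the reactant anion onto O2 would temper the release somewhat.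

As the convention for all that comes next, the level is ωB97M-V/def2-TZVP//B3LYP-D3(BJ)/ma-def2-SVP (with p functions on hydrogen) in a conductor-like polarizable continuum model of water and the energies are given in electronic energy, unless something else is named; a barrier is counted from the reactant at its lowest located minimum; the geometries were optimised in that medium too. The bare electronic energy is the starting point, and there the saddle point has a 32.6 kcal/mol barrier in electronic energy above the reactant at its lowest located minimum at ωB97M-V/def2-TZVP//B3LYP-D3(BJ)/ma-def2-SVP (with p functions on hydrogen) in a conductor-like polarizable continuum model of water. The blind forecast of 23.0 kcal/mol for the barrier in electronic energy above the reactant at its lowest located minimum at ωB97M-V/def2-TZVP//B3LYP-D3(BJ)/ma-def2-SVP (with p functions on hydrogen) in a conductor-like polarizable continuum model of water came out 9.6 kcal/mol too low.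

Zero-point energy comes next, with a 29.7 kcal/mol barrier in electronic energy with zero-point energy above the reactant at its lowest located minimum at ωB97M-V/def2-TZVP//B3LYP-D3(BJ)/ma-def2-SVP (with p functions on hydrogen) in a conductor-like polarizable continuum model of water. Enthalpy is the following kind, and the step shows a 30.3 kcal/mol barrier in enthalpy above the reactant at its lowest located minimum at ωB97M-V/def2-TZVP//B3LYP-D3(BJ)/ma-def2-SVP (with p functions on hydrogen) in a conductor-like polarizable continuum model of water. Free energy in the harmonic treatment brings a 28.5 kcal/mol barrier in free energy (harmonic, 1 atm) above the reactant at its lowest located minimum at ωB97M-V/def2-TZVP//B3LYP-D3(BJ)/ma-def2-SVP (with p functions on hydrogen) in a conductor-like polarizable continuum model of water. The treatment of low modes is the next choice, and it gives a 28.9 kcal/mol barrier in free energy (low modes after Grimme, 1 atm) above the reactant at its lowest located minimum at ωB97M-V/def2-TZVP//B3LYP-D3(BJ)/ma-def2-SVP (with p functions on hydrogen) in a conductor-like polarizable continuum model of water.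

The standard state of a free energy for a dissolved species is the reference concentration or pressure at which that species is taken to stand. Referred to the molar standard state, the harmonic treatment gives a 28.5 kcal/mol barrier in free energy (harmonic, 1 M) above the reactant at its lowest located minimum at ωB97M-V/def2-TZVP//B3LYP-D3(BJ)/ma-def2-SVP (with p functions on hydrogen) in a conductor-like polarizable continuum model of water. With the low modes after Grimme, the same standard state gives a 28.9 kcal/mol barrier in free energy (low modes after Grimme, 1 M) above the reactant at its lowest located minimum at ωB97M-V/def2-TZVP//B3LYP-D3(BJ)/ma-def2-SVP (with p functions on hydrogen) in a conductor-like polarizable continuum model of water.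

The step leads on to acetate and the isocyanate. The geometry level has a reaction energy of -34.9 kcal/mol in electronic energy between the minima at the two ends of the path at B3LYP-D3(BJ)/ma-def2-SVP (with p functions on hydrogen) in a conductor-like polarizable continuum model of water. The path has a reaction energy of -30.2 kcal/mol in electronic energy between the minima at the two ends of the path at ωB97M-V/def2-TZVP//B3LYP-D3(BJ)/ma-def2-SVP (with p functions on hydrogen) in a conductor-like polarizable continuum model of water. The step has a reaction energy of -25.1 kcal/mol in electronic energy between the separate, relaxed molecules of the two sides at ωB97M-V/def2-TZVP//B3LYP-D3(BJ)/ma-def2-SVP (with p functions on hydrogen) in a conductor-like polarizable continuum model of water. The blind forecast of -30.0 kcal/mol for the reaction energy in electronic energy between the separate, relaxed molecules of the two sides at ωB97M-V/def2-TZVP//B3LYP-D3(BJ)/ma-def2-SVP (with p functions on hydrogen) in a conductor-like polarizable continuum model of water came out 4.9 kcal/mol too low.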